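The first reaction is `[H]\N=C(C)/[CH:12]=[CH:14]/[O+:3]=[C-:11]/C>>C[CH:11]=[O:3].[H]/N=C(/C)[C:12]#[CH:14]`, and the second reaction is `C[CH:13]1[NH:7][O:1][N:2](O)[CH2:5]1>>C/[CH:13]=[NH+:7]/[O-:1].O[N:2]=[CH2:5]`. How close do the barriers of the open-chain imine shedding ethanal and of the five-membered ring splitting in two lie, in electronic energy and in free energy?

The reactant of the first reaction is an open chain of eight heavy atoms. At one end stands an imine group: a nitrogen with a hydrogen of its own, doubly bonded to a carbon that also bears a methyl group. That imine carbon is joined to C12, and C12 is doubly bonded to C14, an alkene link in which each carbon bears one hydrogen; the hydrogen on C12 is H12. C14 is joined to O3, and O3 is doubly bonded to C11, the carbon at the other end of the chain, which bears a second methyl group and no hydrogen. The drawing places a formal plus charge on O3 and a formal minus charge on C11. H12 changes carbon: C12-H12 breaks and C11-H12 forms. C14-O3 breaks as well, and the chain comes apart into two molecules. One bond forms in this step and two break. C12-C14 rises to a triple bond, and the alkene link of the start is an ethynyl group at the end, with C14 still bearing its own hydrogen. C11-O3 is drawn double on both sides of the arrow, yet its surroundings are new: C11 bears the methyl group and the former H12, O3 has lost its link to the chain, and both formal charges are gone. That fragment is ethanal, with three heavy atoms. The other five heavy atoms make up the second product, the imine group with its methyl group, unchanged as drawn, now carrying the ethynyl group on the imine carbon. At the transition state the reacting atoms H12, C12, C14, O3 and C11 form a ring of five atoms.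

The reactant of the second reaction is a saturated ring of five atoms, which runs C13, N7, O1, N2, C5 and back to C13. C13 bears a methyl group and one hydrogen, N7 bears one hydrogen, O1 stands between the two nitrogens with ring bonds alone, N2 bears a hydroxyl group, and C5 is a methylene group. With the methyl carbon and the hydroxyl oxygen the molecule has seven heavy atoms, and the drawing gives it no formal charge. Two ring bonds break, C13-C5 and N2-O1, and the ring comes apart into two molecules. No bond forms in this step. C13-N7 rises to a double bond, and C5-N2 rises to a double bond as well. N7-O1 is drawn single on both sides of the arrow. The fragment of C13, N7 and O1 is a nitrone of four heavy atoms: C13 bears the methyl group and its hydrogen, N7 keeps its hydrogen and now has a formal plus charge, and O1 has a formal minus charge. The fragment of C5 and N2 is the oxime of formaldehyde, three heavy atoms with the methylene end doubly bonded to N2 and the hydroxyl group still on N2. Every hydrogen ends on the atom that bore it at the start. At the transition state the reacting atoms C13, N7, O1, N2 and C5 form a ring of five atoms.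

The two drawings meet in their outline: one molecule goes in, two molecules come out, two bonds break, and the reacting atoms form a ring of five atoms at the transition state. They part in much else. The first reaction starts from an open chain and the second from a ring. The first reaction forms one bond, and the second reaction forms none. Formal charges stand on the reactant of the first reaction and on a product of the second reaction. Side by side, in the first reaction a hydrogen is among the atoms whose bonds form or break, in the second reaction none is; both start from one molecule and end as more than one; the two are paired because their electronic barriers lie within 5.0 kcal/mol, their heavy atoms within three, they share no molecule and are not of one class.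

Counted off the drawing, the reactant of the first reaction has nine bonds to hydrogen: three on each methyl group, one on the imine nitrogen and one on each alkene carbon. The reactant of the second reaction has eight: three on the methyl group, one on C13, one on N7, one on the hydroxyl oxygen and two on C5.

Each barrier is counted from the minimum at the reactant end of the path; all stand at ωB97M-V/def2-TZVP on geometries from B3LYP-D3(BJ)/def2-SVP in the gas phase. Temperature 298.15 K; zero-point and thermal terms from a frequency calculation at B3LYP-D3(BJ)/def2-SVP. The first reaction's barrier in kcal/mol: electronic energy 26.7; with zero-point energy 23.0; enthalpy 23.0; free energy (harmonic, 1 atm) 22.7; free energy (low modes after Grimme, 1 M) 22.9. For the second reaction, in kcal/mol: 26.2 in electronic energy, 24.1 with zero-point energy, 24.4 as an enthalpy, 23.6 as a free energy (harmonic, 1 atm), 23.6 as a free energy (low modes after Grimme, 1 M).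

Each arrow in the two drawings starts from a single molecule. Moving the standard state from 1 atm to 1 M leaves both free-energy barriers as they are: in each reaction one species goes in and one saddle point comes out. What is left of the last step once the standard state is set aside, +0.2 in the first reaction and 0.0 kcal/mol in the second, is the low modes' treatment after Grimme.

In electronic energy and in free energy (low modes after Grimme, 1 M) alike the two barriers lie within 1.0 kcal/mol of each other. Zero-point energy gives -1.6, the step to enthalpy -0.3, the step to free energy +0.5 and the last step +0.2 kcal/mol to the first reaction's barrier less the second's: in sum -1.2 kcal/mol, from +0.5 kcal/mol in electronic energy to -0.7 kcal/mol in free energy (low modes after Grimme, 1 M); a plus raises the first reaction's barrier against the second's. No other step moves the gap as far as zero-point energy does; among pairs of this kind (a hydrogen at the changing bonds in one reaction alone; both from one molecule to more than one) drawn as this one is, computed alike, in which one step leads at all, it is that step in 81 of every 100. Zero-point energy shifts the first reaction's barrier by -3.7 and the second reaction's by -2.1 kcal/mol; 1.6 kcal/mol lies between the two steps, and the lower one is the first reaction's.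

C12-H12 joins H12 to the alkene carbon next to the imine carbon, inside the ring of reacting atoms. In the computed structures, above 2,500 cm-1 the first reaction has nine modes in the reactant and eight at the saddle point, the second eight and eight; in both the first count equals the number of bonds to hydrogen atoms; C12-H12, the one bond to hydrogen that breaks in the first reaction, stands beside one such mode that is missing at its saddle point; the second reaction has no bond to hydrogen that breaks and keeps every such mode. Between the stretches of bonds to hydrogen and everything else in the open-chain imine and the five-membered ring, the modes above 2,500 cm-1 move the first reaction's barrier by -4.3 and the second's by -0.1 kcal/mol: the first reaction's part is the lower by 4.2 kcal/mol; all other modes together move the first's by +0.6 and the second's by -2.0 kcal/mol. For the present pair, the open-chain imine beside the five-membered ring, the zero-point step is the lower where a hydrogen is among the atoms whose bonds form or break, as in 82 of 100 pairs of this kind; here every pair of the kind is counted, whichever step leads, and only the two zero-point steps are compared. In the first reaction one stretch of a bond to hydrogen, a mode above 2,500 cm-1, is there in the reactant and not at the saddle point: that of the bond that breaks; its zero-point energy comes off the barrier; all other modes together take back 2.6 kcal/mol of the 4.2 kcal/mol that the modes above 2,500 cm-1 put between the two zero-point steps.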